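`FC(F)[C:9]#[N+:7][N-:8][C:5]1=[C:4]([CH3:3])CCC1`

Two bonds have to change for this step to happen, H3-C3 and H3-C9, and here is the reaction they belong to: `FC(F)[C:9]#[N+:7][N-:8][C:5]1=[C:4]([CH3:3])CCC1>>FC(F)/[CH:9]=[N:7]/[N:8]=[C:5]1/CCC[C:4]1=[CH2:3]`. H3-C3 breaks and H3-C9 forms. The hydrogen H3 starts on the methyl carbon C3 and ends on C9, the carbon that carries the difluoromethyl group. In the same step C3-C4 rises to a double bond, C5-N8 rises to a double bond, N7-C9 drops from a triple to a double bond, and C4-C5 drops to a single bond. N7 carries a formal positive charge and N8 a formal negative one, and in the drawn product both are neutral. The step drawn here, read from left to right, is a [1,6] shift of hydrogen from a methyl group, cis to the dipole on the far carbon of the vinyl group, to the nitrile carbon of an N-vinyl nitrile imine, giving an azine. This shift is one of two rival steps of this nitrile imine, and this calculation does not show it to beat the other, ring closure to a 4H-pyrazole.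

When a colleague hands me a barrier, I ask the same things each time. How high is the saddle point between these two structures? What kind of energy is that figure? Where does the count start?

The level is ωB97M-V/def2-TZVP//B3LYP-D3(BJ)/def2-SVP in the gas phase, the energies are given in electronic energy and a barrier is counted from the reactant at its lowest located minimum, unless something else is named. On that footing the hydrogen transfer has a 28.0 kcal/mol barrier at ωB97M-V/def2-TZVP//B3LYP-D3(BJ)/def2-SVP in the gas phase, in electronic energy, above the reactant at its lowest located minimum. Next along the line of energies comes a 25.2 kcal/mol barrier at ωB97M-V/def2-TZVP//B3LYP-D3(BJ)/def2-SVP in the gas phase, in electronic energy with zero-point energy, above the reactant at its lowest located minimum. Seen as a shift, at B3LYP-D3(BJ)/def2-SVP in the gas phase, electronic energy with zero-point energy in place of electronic energy lowers the barrier, counted from the reactant at its lowest located minimum, by 2.8 kcal/mol. Enthalpy is the next stop, with a 24.3 kcal/mol barrier at ωB97M-V/def2-TZVP//B3LYP-D3(BJ)/def2-SVP in the gas phase, in enthalpy, above the reactant at its lowest located minimum. As a shift again, at B3LYP-D3(BJ)/def2-SVP in the gas phase, enthalpy in place of electronic energy lowers the barrier, counted from the reactant at its lowest located minimum, by 3.7 kcal/mol.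

The free energy of activation is the gap in free energy between the saddle point and the starting molecule, the quantity that goes into a rate constant. For this hydrogen transfer the calculation has a 26.6 kcal/mol barrier at ωB97M-V/def2-TZVP//B3LYP-D3(BJ)/def2-SVP in the gas phase, in free energy (harmonic, 1 atm), above the reactant at its lowest located minimum. A switch of standard state brings a 26.6 kcal/mol barrier at ωB97M-V/def2-TZVP//B3LYP-D3(BJ)/def2-SVP in the gas phase, in free energy (harmonic, 1 M), above the reactant at its lowest located minimum. A different treatment of the low modes brings a 26.2 kcal/mol barrier at ωB97M-V/def2-TZVP//B3LYP-D3(BJ)/def2-SVP in the gas phase, in free energy (low modes after Grimme, 1 atm), above the reactant at its lowest located minimum. With the standard state switched as well, the figure to note is a 26.2 kcal/mol barrier at ωB97M-V/def2-TZVP//B3LYP-D3(BJ)/def2-SVP in the gas phase, in free energy (low modes after Grimme, 1 M), above the reactant at its lowest located minimum.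

Now the starting point. This is one molecule with no partner, and every figure so far begins at its lowest located minimum. The path itself also begins in a minimum of its own. What is the climb from there? The calculation has a 24.6 kcal/mol barrier at ωB97M-V/def2-TZVP//B3LYP-D3(BJ)/def2-SVP in the gas phase, in electronic energy, above the minimum at the reactant end of the path.

Where does the step lead? H3 ends up on C9 in `C=C1CCC/C1=N/N=C/C(F)F`. The step has a -24.9 kcal/mol reaction energy at B3LYP-D3(BJ)/def2-SVP in the gas phase, in electronic energy, between the minima at the two ends of the path. The better-known figure for my notebook is the last one. The step has a -31.7 kcal/mol reaction energy at ωB97M-V/def2-TZVP//B3LYP-D3(BJ)/def2-SVP in the gas phase, in electronic energy, between the minima at the two ends of the path.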